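How far along its path does the saddle point of this step lie, and does that go with the other steps of its class?

Let us take it patiently, and begin with the groups at the reacting atoms as they are drawn in `O=[N+]([O-])c1ccc(-c2cc[c:8](-[c:5]3[n:3][o:9][c:6](=O)[o:2]3)cc2)cc1>>O=[C:6]=[O:9].O=[N+]([O-])c1ccc(-c2cc[c:8]([N:3]=[C:5]=[O:2])cc2)cc1`. Atom C5 carries an aryl group through C8, and C8 is a carbon of a benzene ring. The two ring carbons next to C8 each carry a hydrogen. Across that ring from C8 sits a second benzene ring, and across this second ring from the link stands a nitro group. The nitro group sits on no reacting atom and on no neighbour of one. The reactant is built on a five-membered ring. Its atoms, in order round the ring, are C5, N3, O9, C6 and O2. So C5 stands between N3 and O2, and C6 stands between O9 and O2. Atom C6 also carries a carbonyl oxygen outside the ring.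

The step drawn here, read from left to right, is a loss of carbon dioxide from a dioxazolone to an isocyanate (the Lossen type).

Now read the bonds from one side of the arrow to the other. One bond forms and three break. C8-N3 forms, so the aryl group ends on nitrogen. C8-C5 breaks, and that takes the aryl group off the ring carbon that held it. N3-O9 breaks and C6-O2 breaks, so the ring is opened at two places and falls into two fragments. One fragment holds C6, O9 and the carbonyl oxygen, and it leaves as carbon dioxide, in which O9-C6 rises to a double bond. The other fragment holds N3, C5 and O2, and it stays on the aryl group as the isocyanate group, in which C5-O2 rises to a double bond. In the product N3 stands between C8 and C5, and C5 stands between N3 and O2. The two benzene rings and the nitro group appear on the right of the arrow as they appear on the left. The arrow spans all of these changes in the same step.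

A bond's progress is the share made of its change in Wiberg bond order from end to end of the path; the energies, electronic, in the gas phase, at B3LYP-D3(BJ)/def2-SVP, count from the minimum at the reactant end of the path.

The step has a barrier of 42.3 kcal/mol and a reaction energy of -46.4 kcal/mol.

At the saddle point C8-N3 measures 2.15 Å (bond order 0.17), C8-C5 measures 1.53 Å (bond order 0.85), N3-O9 measures 1.93 Å (bond order 0.35) and C6-O2 measures 2.12 Å (bond order 0.21).

At the saddle point the four forming and breaking bonds have come 45% of their way on the mean; its class, 65 steps computed alike, has a median of 45%, with eight of ten from 44% to 46%: this step lies at that median.

Up to a reaction energy of -46.0 kcal/mol, their median, these steps make up the more downhill half, with saddle points at a median of 45%; the other half at 46%: within a point of each other: in this class the two halves do not part; this step is of the more downhill half.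

Over 87 classes computed alike the classes' saddle points lie at a median of 27% in the most downhill third of the classes, by their median reaction energies (-107.9 kcal/mol to -31.5 kcal/mol), of 39% in the middle third and of 51% in the third at the uphill end (-9.5 kcal/mol to +39.7 kcal/mol); this step's class, at -46.0 kcal/mol, stands in the first third; for related steps textbooks know this direction, the more downhill the earlier the saddle point, as the Hammond postulate.

In this step's class the bonds have come within one point of the class's median in eight of ten or more of the steps: so much to allow for on a next step of the class.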